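Exam question: in the step drawn below, which bonds are new, which are gone, and what does the calculation give for it across the arrow? On the left stands `CC[N+:9](=[CH2:1])[C-:3](C#N)[C:8](C1CCCC1)=[O:2]`, where an ethyl group sits on N9, a cyano group on C3 and a cyclopentyl group on the carbonyl carbon C8; on the right stands `CC[N:9]1[CH2:1][O:2][C:8](C2CCCC2)=[C:3]1C#N`. As drawn, from left to right, this step is a ring closure of an acyl azomethine ylide to a 4-oxazoline. The reactant is a neutral molecule with two formal charges of opposite sign, plus on N9 and minus on C3. C1 is a methylene end, double-bonded to N9, and O2 is the carbonyl oxygen, double-bonded to C8. C3 lies between N9 and C8, so the chain C1, N9, C3, C8, O2 runs through five atoms with both ends open. The one new bond is C1-O2, which joins the methylene end to the oxygen. As drawn, no bond is lost outright: N9-C1 drops to a single bond, C8-O2 drops to a single bond, and C3-C8 rises to a double bond. The product carries no formal charges, and its new ring has five members, one nitrogen and one oxygen among them. C1 now stands between N9 and O2.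

Both levels are run on one set of geometries, from B3LYP-D3(BJ)/def2-SVP; electronic energies in the gas phase are used throughout; a reaction energy is the difference between the reactant and the product, each at its lowest located minimum. The reaction energy of this step is -3.5 kcal/mol at B3LYP/def2-SVP, -2.5 kcal/mol at B3LYP-D3(BJ)/def2-SVP; that is a shift of +1.0 kcal/mol. For this class (55 counted steps), shifts run from +0.4 kcal/mol to +1.7 kcal/mol in eight cases of ten, with a median of +1.0 kcal/mol; this step, one of those counted, lies inside that span. As to a further step of the class, the estimate of the reaction energy at B3LYP-D3(BJ)/def2-SVP is the value at B3LYP/def2-SVP plus 1.0 kcal/mol, with a margin of 0.7 kcal/mol (how far that span reaches from its median); it is the shift's spread that the margin measures: how near either level comes to the true value is another matter; the margin, 0.7 kcal/mol, is more than half of the median's 1.0 kcal/mol: the rule tells which way the reaction energy shifts rather than by how much. On this step -3.5 kcal/mol plus 1.0 kcal/mol gives -2.5 kcal/mol, which is the value computed at B3LYP-D3(BJ)/def2-SVP to the tenth; without the median shift the two values lie 1.0 kcal/mol apart.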